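The ketene `CC[CH:6]=[C:8]=O` carries an ethyl group and one hydrogen on C6, which is doubly bonded to C8, and C8 is in turn doubly bonded to oxygen. The ketene `CC(C)[C:7](C)=[C:1]=O` carries a methyl group and an isopropyl group on C7, which is doubly bonded to C1, and C1 is in turn doubly bonded to oxygen. The product side holds one molecule, `CC[C@H:6]1[C:8](=O)[C@:7](C)(C(C)C)[C:1]1=O`. The step drawn here, read from left to right, is a [2+2] cycloaddition of two ketenes to a cyclobutane-1,3-dione. Two bonds are new on the product side. C6-C1 forms between the ethyl-bearing carbon of one ketene and the carbonyl carbon of the other. C8-C7 forms between the carbonyl carbon of the former and the carbon of the latter that bears the methyl and isopropyl groups. C6-C8 drops to a single bond, and C7-C1 drops to a single bond. The ring of the product holds four carbons, joined in the sequence C6, C8, C7, C1. C1 and C8 are its two carbonyl carbons, and each has C6 and C7 as ring neighbours. The drawing gives C6 and C7 each a defined configuration.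

The energies are electronic, in the gas phase; one set of geometries, optimised at B3LYP-D3(BJ)/def2-SVP, serves both levels; reaction energies are differences between the separate, relaxed molecules of the two sides. This step's reaction energy is -32.7 kcal/mol at B3LYP-D3(BJ)/def2-SVP and -24.6 kcal/mol at B3LYP-D3(BJ)/def2-TZVP: a shift of +8.1 kcal/mol. Within the class, over 52 counted steps, shifts run from +6.0 kcal/mol to +8.0 kcal/mol in eight cases of ten, with a median of +6.9 kcal/mol; this step, one of those counted, lies over that span. Given a further step of the class, add 6.9 kcal/mol to its reaction energy at B3LYP-D3(BJ)/def2-SVP to estimate the one at B3LYP-D3(BJ)/def2-TZVP, usually to within 1.1 kcal/mol (how far the span above reaches from its median); it is the shift's spread that the margin measures: how near either level comes to the true value is another matter. For this step the rule yields -32.7 kcal/mol plus 6.9 kcal/mol, that is -25.8 kcal/mol; the value computed at B3LYP-D3(BJ)/def2-TZVP is -24.6 kcal/mol; the difference, 1.2 kcal/mol, is outside the margin.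

How often such an estimate holds was counted on some computed cases of the class; for further cases it may hold less often.

For steps of this kind the more reliable ωB97M-V/def2-TZVP puts the reaction energy about 6 kcal/mol lower than B3LYP-D3(BJ)/def2-TZVP does, which would make it about -31 kcal/mol for this step.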